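`O=[c:8]1[o:4][n:5][c:3](-[c:2]2ccc(-c3ncco3)nc2)[o:1]1>>O=[C:8]=[O:4].c1coc(-c2cc[c:2]([N:5]=[C:3]=[O:1])cn2)n1`

`O=[c:8]1[o:4][n:5][c:3](-[c:2]2ccc(-c3ccco3)nc2)[o:1]1>>O=[C:8]=[O:4].c1coc(-c2cc[c:2]([N:5]=[C:3]=[O:1])cn2)c1`

One class holds both reactions shown: taken from left to right as drawn, either one is a loss of carbon dioxide from a dioxazolone to an isocyanate (the Lossen type).

The oxazol-2-yl member and the 2-furyl member differ in a single group: the five-membered ring on the pyridine ring is an oxazol-2-yl group in the oxazol-2-yl member and a 2-furyl group in the 2-furyl member, and the ring nitrogen beside the point of attachment in the oxazol-2-yl group appears in the 2-furyl group as a ring carbon bearing hydrogen. On the left-hand side of each reaction stands one molecule, a dioxazolone: a five-membered ring of C8, O4, N5, C3 and O1, with a carbonyl oxygen outside the ring on C8 and a pyridine ring joined through C2 to C3. On the right-hand side stand two molecules: carbon dioxide, built from C8, O4 and that carbonyl oxygen, and a pyridyl isocyanate, in which N5 is bonded to C2 and to C3, and C3 to O1. The right-hand side has one bond that the left-hand side lacks, C2-N5. Three bonds of the left-hand side are gone: C2-C3, N5-O4 and C8-O1. C3-O1 and O4-C8 each rise to a double bond. On both sides the changed group is bonded to the pyridine ring carbon para to C2, the neighbour of the pyridine nitrogen. Three ring bonds separate that carbon from C2, and the group sits further off from the reacting atoms on each side.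

Neither the kind of energy nor the level changes: each number is an electronic reaction energy at B3LYP-D3(BJ)/def2-SVP; structures are not part of the comparison: reactants and products are the gas-phase ones in both media; one definition serves both members: right-hand side less left-hand side, taken between the separate, relaxed molecules of the two sides; a difference of 1.0 kcal/mol or less is too close to call; above that, the lower reaction energy is the more negative or less positive one.

The oxazol-2-yl member has a reaction energy of -42.0 kcal/mol in the gas phase, the 2-furyl member one of -41.0 kcal/mol: too close to call, the difference being 1.0 kcal/mol.

In a conductor-like polarizable continuum model of toluene the oxazol-2-yl member shows a reaction energy of -41.7 kcal/mol, the 2-furyl member one of -40.6 kcal/mol, so that the oxazol-2-yl member lies 1.1 kcal/mol lower.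

Run the 2-furyl member's reaction forwards and the oxazol-2-yl member's backwards, on paper: the energy of that exchange is the 2-furyl member's reaction energy less the oxazol-2-yl member's.

As the medium changes, the oxazol-2-yl member's reaction energy shifts by +0.3 kcal/mol, the 2-furyl member's by +0.4 kcal/mol; the difference reads +1.0 kcal/mol in the gas phase and +1.1 kcal/mol in the conductor-like model of toluene and so changes by 0.1 kcal/mol.

For this class the count runs over 269 pairs, which draw on 190 reactions: signs aside, the median is 0.6 kcal/mol for a reaction energy's shift and 0.1 kcal/mol for a difference's change, and 0.3 kcal/mol bounds the change in eight pairs out of ten; a lower member can be named in the gas phase in 104 pairs: in the conductor-like model of toluene the same member is lower in 100, the other in none, and the call is too close in 4; the pairs counted for the class include this pair.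

If a further pair from the class is to be judged, take the difference as it stands in the gas phase and use that value in the conductor-like model of toluene: eight pairs out of ten stay within 0.3 kcal/mol; of the 104 ranked pairs the ranking survives in 100; single reaction energies are shifted at least twice as much, 0.6 kcal/mol against 0.1 kcal/mol in the median; agreement between the two settings is counted; the accuracy of the continuum model is a separate matter.

Held against that rule, this pair's difference changes by 0.1 kcal/mol, within the rule's 0.3 kcal/mol; in the gas phase no lower member can be named, while in the conductor-like model of toluene the oxazol-2-yl member lies lower.

How often such an estimate holds was counted on some computed cases of the class; for further cases it may hold less often.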